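Start with what is drawn. The diene `[CH2:2]=[CH:8][C:9](=[CH2:1])CC` carries an ethyl group on C9, an inner carbon, and its two ends C1 and C2 are plain methylene carbons. The partner `[CH2:3]=[CH:7]C=O` has an aldehyde group on C7, while C3 is an unsubstituted methylene end. To reach `CC[C:9]1=[CH:8][CH2:2][CH2:3][C@@H:7](C=O)[CH2:1]1`, C2-C3 forms and C1-C7 forms, so a cyclohexene closes. C8-C9 rises to a double bond. C2-C8, C9-C1 and C3-C7 each drop to a single bond. The path considered is the exo one, with the aldehyde's carbonyl group s-cis to the C3-C7 double bond.

How high would the climb be? The forecaster reasoned that the ethyl group acts as a weak donor on the diene and should bring the barrier somewhat under that of the unsubstituted diene. It thought that the aldehyde would stay conjugated with the alkene and would keep the partner reactive. The forecaster argued that the exo approach should cost slightly more than the endo one. For the overall energy, the forecaster reasoned that trading two pi bonds for two sigma bonds should release the amount typical of such a ring closure, and it expected lost conjugation to take something back.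

One convention is needed for the energies: unless something else is named, an energy here is an electronic energy at ωB97M-V/def2-TZVP on geometries from B3LYP-D3(BJ)/def2-SVP in the gas phase, and a barrier is counted from the separated molecules. For this saddle point the calculation gives a 17.8 kcal/mol barrier in electronic energy above the separated molecules at ωB97M-V/def2-TZVP//B3LYP-D3(BJ)/def2-SVP in the gas phase. On that height, the blind forecast of 18.5 kcal/mol for the barrier in electronic energy above the separated molecules at ωB97M-V/def2-TZVP//B3LYP-D3(BJ)/def2-SVP in the gas phase came out 0.7 kcal/mol too high, which counts as a hit. The product side comes out with a -46.0 kcal/mol reaction energy in electronic energy between the separate, relaxed molecules of the two sides at ωB97M-V/def2-TZVP//B3LYP-D3(BJ)/def2-SVP in the gas phase. The blind forecast of -40.0 kcal/mol for the reaction energy in electronic energy between the separate, relaxed molecules of the two sides at ωB97M-V/def2-TZVP//B3LYP-D3(BJ)/def2-SVP in the gas phase came out 6.0 kcal/mol too high.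

The same saddle point can be quoted from another starting point. Once the two molecules have settled against each other, the climb is an 18.0 kcal/mol barrier in electronic energy above the complex of the two partners at ωB97M-V/def2-TZVP//B3LYP-D3(BJ)/def2-SVP in the gas phase. With the geometry's own method, counted from the complex of the two partners the barrier in electronic energy at B3LYP-D3(BJ)/def2-SVP in the gas phase is 2.0 kcal/mol higher than counted from the separated molecules. Keep basis-set superposition in mind: with a double-zeta basis, partners that sit close use each other's basis functions, so the complex and the saddle point both come out a few kcal/mol too low relative to the separated molecules.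

Then there is the choice of method on fixed geometries: keeping the structures of the saddle point and of the minima on both sides as B3LYP-D3(BJ)/def2-SVP gave them, the barrier in electronic energy above the separated molecules in the gas phase is 10.3 kcal/mol at B3LYP-D3(BJ)/def2-SVP, 13.2 kcal/mol at M06-2X/6-31G(d), 14.3 kcal/mol at ωB97X-D/def2-SVP, 17.7 kcal/mol at ωB97X-D/def2-TZVP and 17.8 kcal/mol at ωB97M-V/def2-TZVP. Taken one method at a time, set against B3LYP-D3(BJ)/def2-SVP, M06-2X/6-31G(d)//B3LYP-D3(BJ)/def2-SVP raises the barrier, counted from the separated molecules, by 2.9 kcal/mol, both in electronic energy in the gas phase. Next, set against B3LYP-D3(BJ)/def2-SVP, ωB97X-D/def2-SVP//B3LYP-D3(BJ)/def2-SVP raises the barrier, counted from the separated molecules, by 4.0 kcal/mol, both in electronic energy in the gas phase. Finally, set against B3LYP-D3(BJ)/def2-SVP, ωB97X-D/def2-TZVP//B3LYP-D3(BJ)/def2-SVP raises the barrier, counted from the separated molecules, by 7.4 kcal/mol, both in electronic energy in the gas phase.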